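In `Br[C:5]#[N+:8][O-:6].COC(=O)[C:2](NC(C)=O)=[CH2:7]>>COC(=O)[C@:2]1(NC(C)=O)[C:5](Br)=[N:8][O:6][CH2:7]1` the bonds to be made are C5-C2 and O6-C7. Two bonds form, and each of them joins one reactant to the other. No bond is cut outright. C5-N8 drops to a double bond, and C2-C7 drops to a single bond.

What does each reactant bring to this? In `[O-:6][N+:8]#[C:5]Br` the carbon C5 bears a bromine and is triply bonded to N8. N8 carries a formal positive charge, and O6, singly bonded to N8, carries a formal negative charge. The three atoms C5, N8 and O6 form an open chain with a carbon at one end and an oxygen at the other. In `[CH2:7]=[C:2](NC(C)=O)C(=O)OC` the double bond runs between C2 and C7. C2 carries the methyl ester group and the acetamido group, and C7 is a methylene end with two hydrogens.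

Which end goes to which? The carbon end of the chain, C5, attaches to the substituted alkene carbon C2. The oxygen end, O6, attaches to the methylene end C7.

What stands on the far side of the step? Going round the ring of `COC(=O)[C@@:2]1(NC(C)=O)[CH2:7][O:6][N:8]=[C:5]1Br` from C2, the atoms are C5, N8, O6 and C7, and C7 is bonded back to C2: a ring of five atoms. The bromine stays on C5, which is now doubly bonded to N8. The ester and acetamido groups both stay on C2, which is a stereocentre as drawn. The product carries no formal charges.

What lies between these two ends? At the saddle point the reacting atoms form a ring of five atoms, and the ester carbonyl group is s-trans to the C2-C7 double bond.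

Each number in a solvent rests on single points at the gas-phase geometries, in electronic energy at B3LYP-D3(BJ)/def2-SVP, and is set against the gas phase; the barrier is counted from the complex of the two partners; up to 0.5 kcal/mol counts as about the same.

For this step the calculation gives a barrier of 14.4 kcal/mol in the gas phase.

The conductor-like model raises the barrier by 0.5 kcal/mol in acetonitrile and raises it by 0.3 kcal/mol in toluene: both count as about the same as in the gas phase.

SMD lowers the barrier by 0.2 kcal/mol in acetonitrile and raises it by 0.1 kcal/mol in toluene: both count as about the same as in the gas phase.

For acetonitrile SMD leaves the barrier 0.7 kcal/mol below the conductor-like model's, the larger of the two gaps between the models.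

By charge is meant the IAO charge.

The labelled atoms are C5, N8 and O6 of the bromine-bearing reactant and the two alkene carbons C2 and C7 of the other, and at them C5-C2 and O6-C7 form, C5-N8 drops to a double bond and C2-C7 drops to a single bond.

At the transition state the labelled atoms bear 0.33 e less charge, signs aside, than at the reactant end of the path.

In every 100 steps computed alike whose labelled atoms bear over 0.10 e less charge, signs aside, at the transition state, acetonitrile in the conductor-like model lowers the barrier in 31, raises it in 34 and leaves it about the same in 35: this step belongs to the 35 with about the same barrier; in SMD acetonitrile leaves this step's barrier about the same.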